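The diene `F/[CH:1]=[CH:5]/[CH:9]=[CH2:7]` and the dienophile `COC(=O)[C:2](Cl)=[CH2:6]` can join in four ways, and all four paths start from these two structures. C1 of the diene bears the fluorine, and C7 is its methylene end. C2 of the dienophile bears the chlorine and the ester group, and C6 is its methylene end. The two molecules can pair their ends in two ways. In the meta pairing, C7-C2 and C1-C6 are the new bonds, as in `F/[CH:1]=[CH:5]/[CH:9]=[CH2:7].COC(=O)[C:2](Cl)=[CH2:6]>>COC(=O)[C@@:2]1(Cl)[CH2:7][CH:9]=[CH:5][C@@H:1](F)[CH2:6]1`. In the ortho pairing, C7-C6 and C1-C2 are the new bonds, as in `F/[CH:1]=[CH:5]/[CH:9]=[CH2:7].COC(=O)[C:2](Cl)=[CH2:6]>>COC(=O)[C@:2]1(Cl)[C@H:1](F)[CH:5]=[CH:9][CH2:7][CH2:6]1`. In every path C9-C5 rises to a double bond, while C7-C9, C5-C1 and the bond between C2 and C6 each drop to a single bond. The product carries a six-membered ring. Each pairing also goes by two names, endo and exo, and the two products of one pairing differ in their configuration at C1: `COC(=O)[C@@]1(Cl)CC=C[C@@H](F)C1` and `COC(=O)[C@@]1(Cl)CC=C[C@H](F)C1` for meta, `COC(=O)[C@@]1(Cl)CCC=C[C@H]1F` and `COC(=O)[C@@]1(Cl)CCC=C[C@@H]1F` for ortho. At each transition state the reacting atoms form a ring of six atoms, and the diene part is s-cis.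

Three questions are open. How far has each new bond come at each transition state? How high is each barrier? Do the pairing and the endo or exo name make a difference to that barrier?

One convention covers the bonds: charges are IAO charges and bond orders are Wiberg bond orders in the IAO basis, at B3LYP-D3(BJ)/def2-SVP. A second covers the energies: barriers are counted from the separated molecules; unless something else is named they are given in electronic energy, in the gas phase, at ωB97M-V/def2-TZVP//B3LYP-D3(BJ)/def2-SVP.

Begin with the meta pairing in its endo form. Here C7 meets C2, the carbon with the chlorine and the ester group, and C1 meets C6. C7-C2 stands at 25% of its change in bond order at the transition state of the endo meta path, and C1-C6 stands at 44% of its change in bond order. The calculation gives a barrier of 17.4 kcal/mol in electronic energy above the separated molecules at ωB97M-V/def2-TZVP//B3LYP-D3(BJ)/def2-SVP in the gas phase on the endo meta path. The reaction as a whole comes to a reaction energy of -49.3 kcal/mol in electronic energy between the separate, relaxed molecules of the two sides at ωB97M-V/def2-TZVP//B3LYP-D3(BJ)/def2-SVP in the gas phase on the endo meta path.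

Then the ortho pairing in its endo form, where C7 meets C6 and C1 meets C2. C7-C6 stands at 49% of its change in bond order at the transition state of the endo ortho path, and C1-C2 stands at 19% of its change in bond order. This path shows a barrier of 16.4 kcal/mol in electronic energy above the separated molecules at ωB97M-V/def2-TZVP//B3LYP-D3(BJ)/def2-SVP in the gas phase on the endo ortho path. Its overall change is a reaction energy of -49.5 kcal/mol in electronic energy between the separate, relaxed molecules of the two sides at ωB97M-V/def2-TZVP//B3LYP-D3(BJ)/def2-SVP in the gas phase on the endo ortho path.

The exo form of the ortho pairing makes the same new bonds, C7-C6 and C1-C2. C7-C6 stands at 48% of its change in bond order at the transition state of the exo ortho path, and C1-C2 stands at 21% of its change in bond order. For this structure the computed value is a barrier of 16.9 kcal/mol in electronic energy above the separated molecules at ωB97M-V/def2-TZVP//B3LYP-D3(BJ)/def2-SVP in the gas phase on the exo ortho path. The reaction comes to a reaction energy of -48.4 kcal/mol in electronic energy between the separate, relaxed molecules of the two sides at ωB97M-V/def2-TZVP//B3LYP-D3(BJ)/def2-SVP in the gas phase on the exo ortho path.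

The exo form of the meta pairing returns to C7-C2 and C1-C6. C7-C2 stands at 25% of its change in bond order at the transition state of the exo meta path, and C1-C6 stands at 43% of its change in bond order. This path has a barrier of 17.9 kcal/mol in electronic energy above the separated molecules at ωB97M-V/def2-TZVP//B3LYP-D3(BJ)/def2-SVP in the gas phase on the exo meta path. Its overall change is a reaction energy of -49.9 kcal/mol in electronic energy between the separate, relaxed molecules of the two sides at ωB97M-V/def2-TZVP//B3LYP-D3(BJ)/def2-SVP in the gas phase on the exo meta path.

Now the four barriers side by side. They span a range of 1.5 kcal/mol between the lowest and the highest value of the barrier in electronic energy above the separated molecules at ωB97M-V/def2-TZVP//B3LYP-D3(BJ)/def2-SVP in the gas phase in the series. Inside the ortho pairing, the barrier in electronic energy above the separated molecules at ωB97M-V/def2-TZVP//B3LYP-D3(BJ)/def2-SVP in the gas phase of the endo ortho path and that of the exo ortho path lie 0.5 kcal/mol apart, which counts as about the same, and the endo ortho path and the exo ortho path lie too close to name a winner. Across the pairings, from the exo meta path to the endo ortho path the barrier in electronic energy above the separated molecules at ωB97M-V/def2-TZVP//B3LYP-D3(BJ)/def2-SVP in the gas phase goes down by 1.5 kcal/mol, from 17.9 kcal/mol to 16.4 kcal/mol. A second comparison across the pairings runs as follows: the barrier in electronic energy above the separated molecules at ωB97M-V/def2-TZVP//B3LYP-D3(BJ)/def2-SVP in the gas phase on the exo ortho path, 16.9 kcal/mol, and that on the endo meta path, 17.4 kcal/mol, are about the same. Inside the meta pairing, the barrier in electronic energy above the separated molecules at ωB97M-V/def2-TZVP//B3LYP-D3(BJ)/def2-SVP in the gas phase on the endo meta path, 17.4 kcal/mol, and that on the exo meta path, 17.9 kcal/mol, are about the same.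

Which new bond has come further in each structure? For the ortho pairing, C7-C6 is further along than C1-C2 at the transition state of the endo ortho path, and at the transition state of the exo ortho path, C1-C2 is less advanced than C7-C6. For the meta pairing, at the transition state of the endo meta path, C7-C2 is less advanced than C1-C6, and C1-C6 is further along than C7-C2 at the transition state of the exo meta path. As for the place of these structures along the reaction, the transition state is early in all four paths.

What charges do the two carbons of the dienophile carry at each transition state? The ortho pairing in its endo form shows C6 with a charge of -0.24 e at the transition state of the endo ortho path, beside C2 with a charge of -0.10 e. Its exo form shows C6 with a charge of -0.24 e at the transition state of the exo ortho path, beside C2 with a charge of -0.09 e. The meta pairing in its endo form shows C2 with a charge of -0.07 e at the transition state of the endo meta path, beside C6 with a charge of -0.26 e. Its exo form shows C2 with a charge of -0.07 e at the transition state of the exo meta path, beside C6 with a charge of -0.27 e.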